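On seeing `CC(C)=NC=O` beside `CC(C)N=C=O`, the forecaster thought at once of a hydrogen shift inside one molecule. Here is the labelled step: `C[C:4](C)=[N:5][CH:9]=O>>C[CH:4](C)[N:5]=[C:9]=O`. What can be read off the drawings alone? H9 sits on C9 in the reactant and on C4 in the product. C9-H9 breaks and C4-H9 forms. C4-N5 drops to a single bond, and N5-C9 rises to a double bond. N5 stands between the two carbon atoms, so the reacting atoms C4, N5, C9 and H9 form a ring of four atoms at the transition state.

How high would such a step lie? The forecaster reasoned that a hydrogen bridging two carbon atoms kept apart by the nitrogen would have two long partial bonds and acute angles. It reasoned that this geometry should make the barrier high whatever the thermodynamics. The forecaster thought the product a fairly stable species, and it expected the two methyl groups on C4 to help the developing tertiary carbon. From this the forecaster inferred a somewhat exothermic step, which it thought would pull the barrier down a little. It also judged the formyl hydrogen a reasonably good migrating hydrogen. For the geometry, the forecaster pictured the breaking bond stretched and the forming bond a little longer, that is, a nearly symmetric arrangement. A central transition state was what it expected from that.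

What has to be known before any number can be weighed? Whose the numbers are, and of what kind.

The energies are electronic energies at B3LYP-D3/TZVP in the gas phase, each side as the set optimised it: the energies and the saddle point come from the RGD1 data set, which assigned the saddle point to this reaction with a trained classifier and reports no path followed from it at a DFT level. Ours are the bond orders (Wiberg, IAO basis) and the IAO charges, at B3LYP-D3(BJ)/def2-SVP on the set's geometries. The set lists the step the other way round, so the barrier at the set's level is counted from the set's energies of the saddle point and of the side told here as the reactant.

The sceptic asks about geometry before energy. How long is the breaking bond at the saddle point? The optimised structure has a C9-H9 distance of 1.29 Å at the transition state. On that length, the forecast of 1.40 Å for C9-H9 is 0.11 Å longer than the calculated value and counts as a hit. And the bond that forms? The same structure shows a C4-H9 distance of 1.69 Å. The forecast of 1.45 Å for C4-H9 is 0.24 Å shorter than the calculated value.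

Lengths alone do not say how much bonding there is, and the bond orders speak to that. The analysis finds C9-H9 with a bond order of 0.57 and C4-H9 with a bond order of 0.23. The two bonds of the skeleton appear as C4-N5 with a bond order of 1.12 and N5-C9 with a bond order of 1.47. What share of each change is that? For the bonds to H9: C9-H9 has made 37% of its change in bond order, and C4-H9 has made 24% of its change in bond order. On average the two forming and breaking bonds stand at 30% of their change in bond order. Where does that place the saddle point between the two sides? The blind forecast that the transition state would be central does not hold: the transition state is early.

Now the energies. How do the two sides stand to each other? The calculation gives a reaction energy that comes to -14.0 kcal/mol. The way back has a 77.8 kcal/mol reverse barrier above the product. What remains is the height of the forward step, which comes out as a 63.8 kcal/mol barrier above the reactant. Set against this height, the blind forecast of 43.0 kcal/mol for the barrier lies 20.8 kcal/mol under the calculated value.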